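Which bonds change when this ketene meets this aldehyde, and how high is the barrier of the step?

Look at what sits on or beside the reacting atoms in `FC(F)(F)[C:10]([CH:4]=[C:8]=[O:5])=[O:3].C[Si](C)(C)C[CH:2]=[O:9]>>C[Si](C)(C)C[C@@H:2]1[O:3][C:10](C(F)(F)F)=[CH:4][C:8](=[O:5])[O:9]1`: a trifluoromethyl group on C10, one hydrogen on C4, and on C2 one hydrogen and a methylene group that carries the trimethylsilyl group. As drawn, from left to right, this step is a [4+2] cycloaddition of an alpha-oxoketene with a carbonyl compound to a 1,3-dioxin-4-one.

Take the ketene partner along its chain. C10 is a ketone carbon, doubly bonded to O3. Its neighbour C4 is joined by a double bond to C8, and C8 has a second double bond, to O5. The four atoms O3, C10, C4 and C8 form the chain that meets the two atoms of the aldehyde partner, C2 and O9, which are joined by a double bond.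

Now go through the bonds. Two bonds form, and each joins one partner to the other. O3-C2 forms: the ketone oxygen of the ketene partner bonds to the aldehyde carbon. C8-O9 forms: the aldehyde oxygen bonds to the ketene carbon. O3-C10 drops to a single bond, C2-O9 drops to a single bond, and C4-C8 drops to a single bond. C10-C4 rises to a double bond. As drawn, each atom stays attached to the neighbours it had in its own molecule.

What is new in the product is a six-membered ring with two ring oxygens. C2 is now a stereocentre bearing both of them, C10 holds the trifluoromethyl group on the new ring double bond, and C8 is a carbonyl carbon bonded to O9.

Gas phase, electronic energies, barriers from the complex of the two partners; the geometries come from B3LYP-D3(BJ)/def2-SVP. From the separated molecules this step's barrier at M06-2X/def2-TZVP reads 0.9 kcal/mol; they first bind to a complex 6.7 kcal/mol below them, and from that complex the barriers here are counted.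

+0.1 kcal/mol: by so much this step's barrier moves from M06-2X/def2-TZVP, 7.6 kcal/mol, to ωB97M-V/def2-TZVP, 7.7 kcal/mol. The class's own record, 248 steps computed alike: a median move of -1.1 kcal/mol, eight of ten from -1.5 kcal/mol to -0.7 kcal/mol: this step lies over the upper end of that span. What to allow for on a next step of this class computed alike: 0.4 kcal/mol around the barrier at M06-2X/def2-TZVP with the class's median added, as in eight of ten or more of these steps. On this step itself 7.6 kcal/mol with the median added gives 6.5 kcal/mol, 1.2 kcal/mol from the 7.7 kcal/mol at ωB97M-V/def2-TZVP: outside that allowance; with nothing added the two barriers lie 0.1 kcal/mol apart; this step is itself among the 248 steps counted.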